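In `CCC/[N:4]=[CH:7]/[N:2](C)[C:3](=O)CC>>CCC[N:4](/[CH:7]=[N:2]/C)[C:3](=O)CC`, the new bond C3-N4 forms and the bond C3-N2 breaks. The step drawn here, read from left to right, is a 1,3-shift of an acyl group between the two nitrogens of an amidine. In the reactant, C3 is a carbonyl carbon bearing an ethyl group, and it is attached to N2, which also carries a methyl group and C7. C7 bears one hydrogen and is joined by a double bond to N4, the nitrogen with the propyl group. In the product, C3 is attached to N4, the methyl group is still on N2 and the propyl group is still on N4. The central unit has to change as well: N2-C7 rises to a double bond and C7-N4 drops to a single bond.

Two questions are open. How high is the saddle point between these two minima? And which number deserves the name of barrier, when one saddle point can be quoted in several kinds of energy?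

The setting, unless another is named: electronic energy, ωB97M-V/def2-TZVP//B3LYP-D3(BJ)/def2-SVP, the gas phase, with a barrier measured from the reactant at its lowest located minimum. The calculation assigns the step a barrier of 40.2 kcal/mol in electronic energy above the reactant at its lowest located minimum at ωB97M-V/def2-TZVP//B3LYP-D3(BJ)/def2-SVP in the gas phase. Zero-point energy is the next term to enter. With it, the step has a barrier of 38.6 kcal/mol in electronic energy with zero-point energy above the reactant at its lowest located minimum at ωB97M-V/def2-TZVP//B3LYP-D3(BJ)/def2-SVP in the gas phase. Going from electronic energy to electronic energy with zero-point energy at B3LYP-D3(BJ)/def2-SVP in the gas phase lowers the barrier, counted from the reactant at its lowest located minimum, by 1.6 kcal/mol. The enthalpy comes next, and here the step shows a barrier of 38.4 kcal/mol in enthalpy above the reactant at its lowest located minimum at ωB97M-V/def2-TZVP//B3LYP-D3(BJ)/def2-SVP in the gas phase. Going from electronic energy to enthalpy at B3LYP-D3(BJ)/def2-SVP in the gas phase lowers the barrier, counted from the reactant at its lowest located minimum, by 1.8 kcal/mol.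

The quantity that enters the rate constant of transition-state theory is the thermodynamic cost of reaching the saddle point at a chosen temperature and standard state. With every mode treated as harmonic, the calculation yields a barrier of 39.2 kcal/mol in free energy (harmonic, 1 atm) above the reactant at its lowest located minimum at ωB97M-V/def2-TZVP//B3LYP-D3(BJ)/def2-SVP in the gas phase. The low modes can be handled differently, and their treatment after Grimme brings a barrier of 39.0 kcal/mol in free energy (low modes after Grimme, 1 atm) above the reactant at its lowest located minimum at ωB97M-V/def2-TZVP//B3LYP-D3(BJ)/def2-SVP in the gas phase. Going from electronic energy to free energy (low modes after Grimme, 1 atm) at B3LYP-D3(BJ)/def2-SVP in the gas phase lowers the barrier, counted from the reactant at its lowest located minimum, by 1.2 kcal/mol. The standard state remains to be chosen. For harmonic modes, the other standard state leads to a barrier of 39.2 kcal/mol in free energy (harmonic, 1 M) above the reactant at its lowest located minimum at ωB97M-V/def2-TZVP//B3LYP-D3(BJ)/def2-SVP in the gas phase. With low modes after Grimme, the same standard state leads to a barrier of 39.0 kcal/mol in free energy (low modes after Grimme, 1 M) above the reactant at its lowest located minimum at ωB97M-V/def2-TZVP//B3LYP-D3(BJ)/def2-SVP in the gas phase.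

Where does the step lead once the saddle point is passed? The step ends with a reaction energy that comes to -1.1 kcal/mol in electronic energy between the minima at the two ends of the path at B3LYP-D3(BJ)/def2-SVP in the gas phase. The path closes with a reaction energy that comes to -0.7 kcal/mol in electronic energy between the minima at the two ends of the path at ωB97M-V/def2-TZVP//B3LYP-D3(BJ)/def2-SVP in the gas phase.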